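Start with the groups, read off the labelled reaction `COB(OC)[C@@H:8]1[O:1][O:5][O:3][C@H:6]1C>>C[CH:6]=[O:3].COB(OC)/[CH:8]=[O+:1]\[O-:5]`: C8 carries one hydrogen and a boron atom with two methoxy groups on it, and C6 carries one hydrogen and a methyl group.

The step drawn here, read from left to right, is a cycloreversion of a primary ozonide to a carbonyl oxide and a carbonyl compound.

The reactant `COB(OC)[C@@H:8]1[O:1][O:5][O:3][C@H:6]1C` is a five-membered ring made of C8, O1, O5, O3 and C6. Round the ring, C8 is bonded to O1, O1 to O5, O5 to O3, O3 to C6, and C6 back to C8, so a chain of three oxygens is closed by a single carbon-carbon bond. Both ring carbons are drawn as stereocentres, and each is bonded to one end of the oxygen chain. The boron sits directly on C8, outside the ring, with three neighbours: C8 and the two methoxy oxygens. The methyl carbon sits on C6. O5, the middle oxygen of the chain, has two oxygen neighbours.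

Two ring bonds break: C8-C6 and O5-O3. That leaves two fragments, one holding C6 and O3, the other holding C8, O1 and O5. The first fragment is acetaldehyde `C[CH:6]=[O:3]`. In it O3-C6 rises to a double bond, and C6 keeps its hydrogen and its methyl group. The second fragment is the carbonyl oxide `COB(/[CH:8]=[O+:1]\[O-:5])OC`. In it C8-O1 rises to a double bond, O1 bears a formal positive charge, and O5, now terminal, bears a formal negative charge. C8 keeps its hydrogen and the boron with both methoxy groups, and the drawing places the boron and O5 on the same side of that double bond.

Both barriers count from the reactant at its lowest located minimum, at B3LYP-D3(BJ)/def2-SVP in the gas phase, with geometries and harmonic frequencies of that level; in this class one molecule passes through the saddle point. Zero-point energy is what a molecule's vibrations keep at absolute zero; a barrier takes in its change from starting point to saddle point. 15.2 kcal/mol in electronic energy, 13.1 kcal/mol with zero-point energy: a correction of -2.1 kcal/mol. Four in five of 32 counted reactions of the class show a correction from -2.3 kcal/mol to -1.8 kcal/mol, median -2.0 kcal/mol. For a further reaction of the class: its electronic barrier less 2.0 kcal/mol, margin 0.3 kcal/mol: enough in at least four of five counted reactions. For this reaction the median correction gives 13.2 kcal/mol, the computed barrier 13.1 kcal/mol: a gap of 0.1 kcal/mol, inside the margin.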